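An ethynyl group, a methyl group, an isopropenyl group and a methylene carrying an aldehyde group all sit on one carbon of the reactant, `C#CC(C)(CC=O)C(=C)C`, and the step as drawn is `C#C[C:7](C)([C:4](=C)C)[CH2:5][CH:9]=O>>C#C[C:7](C)=[CH2:5].C=[C:4](C)[CH:9]=O`. By its class are meant the steps of two public data sets, computed anew, that share its pattern of bonds formed, broken and changed in order between the same elements.

C7 is that carbon, a quaternary centre that bears no hydrogen. C4 is the substituted alkene carbon of the isopropenyl group: it bears a methyl group, is double-bonded to a terminal methylene, and has its remaining bond to C7. C5 is the methylene, with two hydrogens, joined to C7 on one side and to C9 on the other. C9 is the aldehyde carbon, with one hydrogen and a double bond to oxygen. The four labelled carbons make an open chain that runs C4, C7, C5, C9, and the reactant holds no ring.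

C4-C9 forms, a new carbon-carbon bond between the two ends of that chain. C4-C7 breaks and C9-C5 breaks, so one molecule becomes two. C7-C5 rises to a double bond. At the saddle point the reacting atoms form a ring of four atoms. No hydrogen changes its carbon, and the triple bond and the carbon-oxygen double bond stand as drawn on both sides.

In `C#C[C:7](=[CH2:5])C`, C7 now bears the ethynyl group, the methyl group and a double bond to the terminal methylene C5. In `C=[C:4](C)[CH:9]=O`, the aldehyde carbon C9 now sits directly on the alkene carbon C4.

Gas phase, electronic energies, barriers from the minimum at the reactant end of the path; the geometries come from B3LYP-D3(BJ)/def2-SVP. From B3LYP/def2-SVP to B3LYP-D3(BJ)/def2-SVP this step's barrier goes from 71.5 kcal/mol to 70.5 kcal/mol: by -1.0 kcal/mol. Of its class 413 steps are computed alike: for them that move has a median of -0.5 kcal/mol, and eight of ten lie between -1.3 kcal/mol and +0.1 kcal/mol: this step lies inside that span. The class's median move, -0.5 kcal/mol, is small: what counts on a next step of this class computed alike is the allowance: the barrier at B3LYP/def2-SVP with the median added came within 0.8 kcal/mol of the barrier at B3LYP-D3(BJ)/def2-SVP in eight of ten or more of these steps. On this step itself 71.5 kcal/mol with the median added gives 71.0 kcal/mol, 0.5 kcal/mol from the 70.5 kcal/mol at B3LYP-D3(BJ)/def2-SVP: within that allowance; with nothing added the two barriers lie 1.0 kcal/mol apart; this step is itself among the 413 steps counted.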